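In `COC[N+:3]([B-:2](C)(C)[CH2:5][CH:1]=[CH2:7])=[CH2:8]>>COC[N:3]([B:2](C)C)[CH2:8][CH2:7][CH:1]=[CH2:5]` the bond to make is C7-C8 and the bond to break is C5-B2. The step drawn here, read from left to right, is a transfer of the allyl group from boron to the imine carbon within the adduct of an allylborane with an imine, over a ring of six, giving an aminoborane. In the reactant, N3 and B2 are joined by a single bond, with a formal plus charge on N3 and a formal minus charge on B2. N3 also carries a methoxymethyl group and is double-bonded to C8, a methylene end. B2 also carries two methyl groups and the allyl chain, which is attached through its methylene carbon C5. C5 is bonded to C1, a carbon with one hydrogen, and C1 is double-bonded to C7, the terminal methylene of the chain. In the product, neither N3 nor B2 has a formal charge, and B2 has three neighbours: N3 and the two methyl groups. N3-C8 drops to a single bond. C7-C1 drops to a single bond as well, and C1-C5 rises to a double bond, which puts the terminal methylene of the new butenyl chain at C5. C8 and C7 are now two linked methylene carbons between N3 and C1. At the saddle point, the reacting atoms form a chair. A solvent model enters by single points alone, on the geometries optimised in the gas phase; all barriers rest on electronic energies from B3LYP-D3(BJ)/def2-SVP; a barrier is counted from the reactant at its lowest located minimum. This step has a barrier of 3.0 kcal/mol in the gas phase and one of 3.7 kcal/mol in a conductor-like polarizable continuum model of toluene; the shift with the change of medium is +0.7 kcal/mol. Among the steps counted for the class, 81 in all, the barrier shifts by a median of +1.2 kcal/mol, in eight of ten steps by +0.5 kcal/mol to +1.8 kcal/mol; this step, itself counted, lies within that span. When a further step of the class is taken up, add 1.2 kcal/mol to the value in the gas phase, and the result estimates that step's barrier in the conductor-like model of toluene; the margin on that is 0.7 kcal/mol, the span's greatest distance from the median; the margin takes up the spread of the shift: how near a continuum model comes to a real solvent is another matter; with 0.7 kcal/mol of margin on 1.2 kcal/mol, eight cases of ten share the sign of the shift, while its size runs from +0.5 kcal/mol to +1.8 kcal/mol. Worked through for this step, 3.0 kcal/mol plus 1.2 kcal/mol equals 4.2 kcal/mol; the barrier computed in the conductor-like model of toluene is 3.7 kcal/mol; the gap, 0.5 kcal/mol, lies inside the margin; without the 1.2 kcal/mol of the rule the gap is 0.7 kcal/mol.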